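`O=c1o[cH:6][c:4](C(F)(F)F)[cH:9][cH:3]1.CS[C:8]#[CH:2]>>CS[C:8]1=[CH:2][C@H:3]2C(=O)O[C@@H:6]1[C:4](C(F)(F)F)=[CH:9]2`

`O=c1o[cH:6][c:4](-c2ccccc2)[cH:9][cH:3]1.CS[C:8]#[CH:2]>>CS[C:8]1=[CH:2][C@@H:3]2C(=O)O[C@H:6]1[C:4](c1ccccc1)=[CH:9]2`

Read from left to right, both reactions drawn here are of one class: each is a Diels-Alder reaction of a 2-pyrone with an alkyne.

The single change between the two structures sits on C4, which carries a trifluoromethyl group in the trifluoromethyl member and a phenyl group in the phenyl member. Each pyrone is a six-membered lactone ring. Going round that ring from the carbonyl carbon, one meets the ring oxygen, then C6, C4, C9 and C3, and C3 is bonded back to the carbonyl carbon. The diene of the pyrone is the chain C3, C9, C4, C6, with double bonds drawn at C3-C9 and C4-C6. The partner in both members is the same alkyne, whose C8 carries a methylthio group and whose C2 carries a hydrogen. Two bonds form, C3-C2 and C6-C8, and no bond breaks as drawn. C3-C9 drops to a single bond, as does C4-C6, while C9-C4 rises to a double bond. C2-C8 is a triple bond in the alkyne and a double bond in the product. The changed group stands on neither atom of a new bond: C4 is an inner atom of the diene, directly bonded to C6, which gains the new bond to C8. Each product is a bridged bicyclic lactone with C3 and C6 as bridgeheads. These two atoms are linked by the C2-C8 double bond, with the methylthio group on C8, by the C9-C4 double bond, with the changed group on C4, and by the lactone unit of carbonyl carbon and ring oxygen.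

No lower barrier is named where the two lie within 1.0 kcal/mol; the two barriers have one kind of zero: the separated molecules; the kind of energy and the level stay the same throughout: electronic energy, at B3LYP-D3(BJ)/def2-SVP; no structure is optimised anew in the solvent model: the geometries are the gas-phase ones.

In the gas phase one finds a barrier of 15.8 kcal/mol for the trifluoromethyl member and of 14.7 kcal/mol for the phenyl member; between the two lies a gap of 1.1 kcal/mol, the phenyl member being the lower.

The barriers in a conductor-like polarizable continuum model of toluene are 16.4 kcal/mol for the trifluoromethyl member and 15.4 kcal/mol for the phenyl member; at 1.0 kcal/mol apart the two are too close to call.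

Set against the gas phase, the conductor-like model of toluene moves the trifluoromethyl member's barrier by +0.6 kcal/mol and the phenyl member's by +0.7 kcal/mol: the gap (the phenyl member's barrier less the trifluoromethyl member's) goes from -1.1 kcal/mol to -1.0 kcal/mol and so moves by 0.1 kcal/mol.

Over 533 counted pairs, made of 315 reactions of this class, by size, the median move is 0.7 kcal/mol for a barrier and 0.2 kcal/mol for a gap, and eight gaps of ten move by 0.5 kcal/mol or less; among the 344 pairs with a called gap in the gas phase the order is the same in the conductor-like model of toluene for 320, the other way round for none and too close to call for 24; this pair is one of those counted.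

For a further pair of this class, what the gap is in the gas phase serves as the estimate in the conductor-like model of toluene, and 0.5 kcal/mol is what eight of ten keep within; a single barrier is another matter: its median move, 0.7 kcal/mol, is at least twice the gap's, 0.2 kcal/mol; what is counted is how the change of medium carries through a pair, not the error of the continuum model.

With 0.1 kcal/mol, the move of this pair's gap lies within the 0.5 kcal/mol that eight of ten keep; the phenyl member has the lower barrier in the gas phase; in the conductor-like model of toluene the two are too close to call.

How often such an estimate holds was counted on some computed cases of the class; for further cases it may hold less often.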